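`[CH:5]#[N+:2][CH2-:1].C[C:7](C1CC1)=[CH2:3]`

Two bonds have to form: C5-C7 and C1-C3. No bond breaks outright. C7-C3 drops to a single bond, and C5-N2 drops from a triple to a double bond. N2-C1 is drawn single on both sides. The terminal carbon C5 of `[CH:5]#[N+:2][CH2-:1]` has to reach C7, and the methylene carbon C1 has to reach C3. The product `C[C@@:7]1(C2CC2)[CH:5]=[N:2][CH2:1][CH2:3]1` carries a five-membered ring.

Now the one change. The first alkene is `[CH2:3]=[C:7](C)C1CC1`, the second is `[CH2:3]=[C:7](C)C=O`. The partner `C#[N+][CH2-]` stays the same. C7 carries a methyl group in both. Its other group is cyclopropyl in one member and formyl in the other. So the varied group sits directly on an atom that gains a bond, and next to C3, the atom at the end of the alkene.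

I have three questions. How high is the barrier with each group? What happens at C7? What happens at C3?

I take the energy question now. What follows is electronic energy at ωB97M-V/def2-TZVP on geometries from B3LYP-D3(BJ)/def2-SVP in the gas phase wherever nothing else is named, with each barrier counted from the separated molecules. In the calculation, from the formyl member to the cyclopropyl member the barrier in electronic energy above the separated molecules at ωB97M-V/def2-TZVP//B3LYP-D3(BJ)/def2-SVP in the gas phase goes up by 5.9 kcal/mol, from 3.8 kcal/mol to 9.7 kcal/mol.

Next I go to the two transition states, one bond at a time. I will track bond orders. The bond orders are of Wiberg's kind, in the IAO basis, at B3LYP-D3(BJ)/def2-SVP. The group stands on C7, and I start with C5-C7. In the optimised structures, the share of its change in bond order that C5-C7 has made at the transition state of the cyclopropyl member, 24%, is larger than that at the transition state of the formyl member, 16%.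

Then I turn to C1-C3, the bond at the neighbouring carbon, and to the mean of the two new bonds. Side by side, the two members are about the same in the mean share of their change in bond order that the two forming bonds have made and the share of its change in bond order that C1-C3 has made, all at the transition state.

Now I look inside the cyclopropyl member. How do its two new bonds stand against each other? C1-C3 and C5-C7 are about equally far along at the transition state of the cyclopropyl member.

How evenly do the bonds change in each member? Computed, the synchronicity at the transition state of the formyl member, 0.75, is smaller than that at the transition state of the cyclopropyl member, 0.96.

Where on the path do these saddle points stand? The transition state is early in both members.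

I move on to where the step ends. One product is `C[C@@]1(C2CC2)C=NCC1`, the other is `C[C@@]1(C=O)C=NCC1`. For this pair, the reaction energy in electronic energy between the separate, relaxed molecules of the two sides at ωB97M-V/def2-TZVP//B3LYP-D3(BJ)/def2-SVP in the gas phase for the cyclopropyl member, -74.2 kcal/mol, is lower than that for the formyl member, -71.4 kcal/mol.

I close on the barriers once more. Computed on the geometries themselves, the barrier in electronic energy above the separated molecules at B3LYP-D3(BJ)/def2-SVP in the gas phase for the formyl member, 0.9 kcal/mol, is lower than that for the cyclopropyl member, 6.9 kcal/mol.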